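The bonds to be made and broken are read from the drawn reaction, `FC(F)(F)[C:4]#[N+:2][O-:8].C/[CH:1]=[N:6]/c1ccccc1>>C[C@@H:1]1[O:8][N:2]=[C:4](C(F)(F)F)[N:6]1c1ccccc1`. The step drawn here, read from left to right, is a 1,3-dipolar cycloaddition of a nitrile oxide to an imine. Two bonds form, C4-N6 and O8-C1, and no bond breaks outright. One partner, `[O-:8][N+:2]#[C:4]C(F)(F)F`, is trifluoroacetonitrile oxide, a chain of C4, N2 and O8. In it C4 carries a trifluoromethyl group and a triple bond to N2, N2 bears the formal positive charge, and O8, bonded to N2 alone, bears the formal negative charge. The other partner, `C/[CH:1]=[N:6]/c1ccccc1`, is the imine of acetaldehyde and aniline. Its C1 carries a hydrogen atom and a methyl group, its N6 carries a phenyl group, and C1 and N6 are joined by a double bond, with the methyl and phenyl groups drawn trans across it. The new bonds join the two ends of the chain to the two ends of the imine: C4 bonds to N6, and O8 bonds to C1. C4-N2 drops to a double bond and N6-C1 drops to a single bond. O8-N2 is drawn as a single bond on both sides of the arrow. At the saddle point the reacting atoms C1, N2, C4, N6 and O8 form a ring of five atoms. The product, `C[C@@H:1]1[O:8][N:2]=[C:4](C(F)(F)F)[N:6]1c1ccccc1`, holds a five-membered ring closed by the two new bonds, and the two formal charges are gone. C1 now bears O8, N6, a hydrogen atom and the methyl group, and it is a stereocentre, drawn as one enantiomer. Electronic energies in the gas phase, barriers from the separated molecules; both levels on geometries from B3LYP-D3(BJ)/def2-SVP. This step's barrier is 2.0 kcal/mol at B3LYP-D3(BJ)/def2-SVP and 6.1 kcal/mol at B3LYP-D3(BJ)/def2-TZVP: it moves by +4.1 kcal/mol. Of its class 57 steps are computed alike: for them that move has a median of +3.1 kcal/mol, and eight of ten lie between +2.1 kcal/mol and +4.2 kcal/mol: this step lies inside that span. The barrier at B3LYP-D3(BJ)/def2-SVP with the class's median added came within 1.1 kcal/mol of the barrier at B3LYP-D3(BJ)/def2-TZVP in eight of ten or more of these steps: allow for as much on a next step of the class. For this step the sum is 5.1 kcal/mol and the barrier at B3LYP-D3(BJ)/def2-TZVP 6.1 kcal/mol: 1.0 kcal/mol apart, within the allowance; taken as it is, the barrier at B3LYP-D3(BJ)/def2-SVP misses that at B3LYP-D3(BJ)/def2-TZVP by 4.1 kcal/mol; this step is itself among the 57 steps counted.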